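`Clc1cccc([C:8]#[CH:9])c1.C1CO[BH:2]O1`

Take nothing here on trust but the drawing. Two bonds have to be made and one broken: C9-B2 and C8-H2 form, B2-H2 breaks, in `Clc1cccc([C:8]#[CH:9])c1.C1CO[BH:2]O1>>Clc1cccc(/[CH:8]=[CH:9]/[B:2]2OCCO2)c1`. Read that drawing atom by atom. On the left, C8 carries the chlorinated benzene ring and is joined by a triple bond to C9, the terminal carbon with its own hydrogen. B2 sits in a five-membered ring with two oxygens and two carbons, and H2 is the one atom on B2 outside that ring. On the right, C9 holds B2, C8 holds the former H2, and C9-C8 is drawn as a double bond, with the benzene ring and B2 trans across it. The chlorine and the five-membered ring are drawn alike on both sides.

As drawn, from left to right, this step is a hydroboration of an alkyne by a free monomeric borane, boron and hydrogen adding to one side over four centres.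

Energies lie outside what a drawing can tell, so that part has to come from the calculation. Here the level is B3LYP-D3(BJ)/def2-SVP in the gas phase, energies are told in electronic energy and a barrier is measured from the complex of the two partners, save where something else is named. By bond order is meant the Wiberg bond order in the IAO basis, by charge the IAO charge. The path has a single stage.

C8, C9, B2 and H2 are the four centres to keep an eye on. Where does the transition state lie? The transition state comes at 38% of the stretch of the path in which the bonds change. And how high does it stand, in plain numbers? The computed answer is a barrier that comes to 40.6 kcal/mol in electronic energy above the complex of the two partners at B3LYP-D3(BJ)/def2-SVP in the gas phase. Next to it stands a barrier that comes to 40.6 kcal/mol in electronic energy above the complex of the two partners at ωB97M-V/def2-TZVP//B3LYP-D3(BJ)/def2-SVP in the gas phase.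

A barrier is one number, and a sceptic wants the atoms too. How far have the bond changes come at that transition state? Judged by how far the bond changes have come at the transition state, 33% on average (under 40% early, over 60% late), the transition state is early; the per cent of the stretch says where it lies on the way, which is another measure.

Now follow H2, the atom that has to cross from B2 to C8. Where does H2 stand between those two atoms once the transition state is passed? The point at 49% of the stretch of the path in which the bonds change has an electronic energy at B3LYP-D3(BJ)/def2-SVP in the gas phase of 31.8 kcal/mol above the complex of the two partners, with 1.63 Å for C9-B2 (bond order 0.74), 1.34 Å for C8-H2 (0.48), 1.37 Å for B2-H2 (0.38).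

B2-H2 is the one bond of the three that breaks. How much of B2-H2 is left further along? The point at 99% of that stretch has an energy of -12.4 kcal/mol, with 1.53 Å for C9-B2 (bond order 0.95), 1.10 Å for C8-H2 (0.89), 1.98 Å for B2-H2 (0.04).

The path goes on beyond the point at 99% of that stretch: the energy there is still 34.3 kcal/mol above the minimum at the product end of the path. The calculation gives a reaction energy of -46.7 kcal/mol in electronic energy between the minima at the two ends of the path at B3LYP-D3(BJ)/def2-SVP in the gas phase.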